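A: The forecaster could see the structures and the list of changing bonds, and it could see no number of the calculation.
B: Which step was it looking at?
A: This one: `COC[C@@H]1C[C@H:8]2[N:4]=[N:5][C@@H:3]1[CH:1]=[N:2]2>>COC[C@@H]1C[CH:8]=[N:2][CH:1]=[CH:3]1.[N:5]#[N:4]`.
B: What kind of step is that?
A: The step drawn here, read from left to right, is a retro-Diels-Alder loss of dinitrogen from the bicyclic adduct of an azine and an alkene.
B: Read the reactant for me.
A: C3 and C8 are the bridgeheads of a bicycle. One bridge is the pair N5 and N4, a second runs through C1 and N2, and the third is two saturated carbons, one bearing the methoxymethyl group.
B: Which bonds go?
A: C3-N5 and N4-C8 break, N5 and N4 leave as dinitrogen, and a six-membered ring remains, with double bonds at C8-N2 and C3-C1, while N2-C1 drops to a single bond.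
B: What did the forecaster reason from that?
A: The forecaster reasoned that dinitrogen would give the step a very large driving force. It reasoned that so exothermic a fragmentation should have a transition state resembling the reactant.
B: And the lengths of the two bonds?
A: The forecaster expected both breaking bonds to be stretched moderately, to similar lengths.
B: The barrier?
A: The forecaster thought the bicyclic frame would lower the barrier compared with an unbridged extrusion. It expected the frame to lose its nitrogen on gentle heating.
B: Now the calculation. Is there a true saddle point?
A: The optimised structure has a single imaginary frequency of 505i cm-1. C3-N5 makes up 51% of the stretching of the two breaking bonds in the imaginary mode, and N4-C8 makes up 49% of the stretching of the two breaking bonds in the imaginary mode.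
B: What are the distances on the way there?
A: C3-N5 opens with a C3-N5 distance of 1.51 Å at the reactant end of the path and comes to a C3-N5 distance of 1.86 Å at the transition state. The forecast of 2.02 Å for C3-N5 came out 0.16 Å too long.
B: And the other bond?
A: N4-C8 opens with an N4-C8 distance of 1.51 Å at the reactant end of the path and comes to an N4-C8 distance of 1.79 Å at the transition state. The forecast of 2.10 Å for N4-C8 came out 0.31 Å too long.
B: What about the electrons in those bonds?
A: Charges are IAO charges and bond orders are Wiberg bond orders in the IAO basis, at B3LYP-D3(BJ)/def2-SVP. The breaking pair carries a bond order of 0.56 for C3-N5 at the transition state and a bond order of 0.59 for N4-C8. The nitrogen bridge carries a bond order of 2.34 for N5-N4.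
B: And the ring that remains?
A: There the calculation has a bond order of 1.26 for C3-C1, a bond order of 1.27 for C8-N2 and a bond order of 1.57 for N2-C1.
B: How far along does that put the breaking pair?
A: C3-N5 has covered 40% of the way to its product bond order, and N4-C8 has covered 37% of the way to its product bond order. On average the two breaking bonds stand at 38% of their change in bond order. The blind forecast that the transition state would be early holds: the transition state is early.
B: Is there any intermediate stop along the path?
A: Along the path the bonds change in one stage, and along the path C3-N5 and N4-C8 change together.
B: Then the energies.
A: Energies are given in electronic energy at ωB97M-V/def2-TZVP//B3LYP-D3(BJ)/def2-SVP in the gas phase, unless something else is named, and a barrier is counted from the reactant at its lowest located minimum. The step comes with a reaction energy in electronic energy between the separate, relaxed molecules of the two sides at ωB97M-V/def2-TZVP//B3LYP-D3(BJ)/def2-SVP in the gas phase that comes to -33.2 kcal/mol.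
B: Does a continuum medium move the barrier?
A: Going from the gas phase to the SMD (solvation model based on density) continuum model of acetonitrile at B3LYP-D3(BJ)/def2-SVP, in electronic energy, raises the barrier, counted from the reactant at its lowest located minimum, by 2.0 kcal/mol.
B: And the barrier itself?
A: On the geometries optimised at B3LYP-D3(BJ)/def2-SVP, the saddle point's and those of the minima on both sides, the barrier in electronic energy above the reactant at its lowest located minimum in the gas phase comes to 9.1 kcal/mol at B3LYP-D3(BJ)/def2-SVP, 7.9 kcal/mol at B3LYP-D3(BJ)/def2-TZVP, 13.1 kcal/mol at ωB97X-D/6-311+G(d,p), 14.0 kcal/mol at ωB97X-D/def2-SVP and 12.8 kcal/mol at ωB97M-V/def2-TZVP. The blind forecast of 28.0 kcal/mol for the barrier in electronic energy above the reactant at its lowest located minimum at ωB97M-V/def2-TZVP//B3LYP-D3(BJ)/def2-SVP in the gas phase came out 15.2 kcal/mol too high.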